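Look at what sits on the reacting atoms in the step in front of you: `C[SiH:4](C)[CH2:1]/[CH:2]=[CH:6]/c1ccc(Cl)cc1>>C[SiH:4](C)[C@@H:6](c1ccc(Cl)cc1)[CH:2]=[CH2:1]`. As drawn, from left to right, this step is a 1,3-silyl shift of an allylsilane.

What do you see at silicon in the reactant? Si4 carries two methyl groups and one hydrogen, and its fourth bond goes to C1. And what is C1? It is a methylene carbon with two hydrogens, and it links Si4 to the alkene. That alkene joins C2 to C6. C2 carries one hydrogen beside its two carbon neighbours. C6 carries one hydrogen and a phenyl ring with a chlorine in the para position. The chlorine is bonded to a ring carbon and to none of the reacting atoms. The alkene is drawn trans, with C1 and the aryl ring on opposite sides of it. You can read C1, C2 and C6 as a chain of three carbons, with silicon on one end and the aryl ring on the other.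

Which bonds change? Si4-C6 forms and Si4-C1 breaks. C1-C2 rises to a double bond, and C2-C6 drops to a single bond. How does silicon come out of this? One bond to it forms and one breaks, so it has four bonds on both sides, and it keeps its two methyl groups and its hydrogen.

What is new in the product? C6 now bears silicon, the aryl ring, one hydrogen and C2, four different groups, and it is drawn as a stereocentre with a definite configuration. C1 is now the methylene end of a terminal vinyl group.

Both barriers are electronic energies in the gas phase, counted from the reactant at its lowest located minimum, on geometries from B3LYP-D3(BJ)/def2-SVP. This step's barrier reads 50.7 kcal/mol at B3LYP/def2-SVP and 48.2 kcal/mol at B3LYP-D3(BJ)/def2-SVP, a move by -2.5 kcal/mol. In its class, 138 steps computed alike, the same change comes to -1.6 kcal/mol in the median and to between -2.6 kcal/mol and -0.4 kcal/mol in eight of ten: this step lies inside that span. For a next step of this class computed alike: add the class's median to the barrier at B3LYP/def2-SVP and allow for 1.2 kcal/mol: in eight of ten or more of these steps the sum lay that near the barrier at B3LYP-D3(BJ)/def2-SVP. For this step too the sum came within the allowance: 49.1 kcal/mol, 0.9 kcal/mol from its barrier at B3LYP-D3(BJ)/def2-SVP; without the median added the miss is 2.5 kcal/mol; this step is itself among the 138 steps counted.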